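`CO[C:6](=[CH2:8])[N-:1][N+:9]#[C:5]c1ccncc1`

C6 carries a methoxy group and is joined by a double bond to C8, a methylene end with two hydrogens. C6 is also bonded to N1, N1 is bonded to N9, and N9 is joined by a triple bond to C5, which bears the pyridine ring. N1 and N9 carry no other group. That gives an open chain of five atoms, with C8 at one end and C5 at the other. The step as drawn is `CO[C:6](=[CH2:8])[N-:1][N+:9]#[C:5]c1ccncc1>>CO[C:6]1=[N:1][N:9]=[C:5](c2ccncc2)[CH2:8]1`.

As drawn, from left to right, this step is a 1,5-electrocyclisation of an N-vinyl nitrile imine.

One bond forms, C5-C8. Read round the new ring, the atoms on the right run C6, N1, N9, C5, C8. The right side holds two rings, the pyridine and a new five-membered ring. C6-C8 drops to a single bond and N1-C6 rises to a double bond. C5-N9 is drawn triple on the left and double on the right. The methoxy group stays on C6 and the pyridine ring stays on C5, so the bonds to these groups are drawn alike on both sides. The distance to follow is C5-C8, the one new bond, from the open chain to the ring.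

Here the level is B3LYP-D3(BJ)/def2-SVP in the gas phase, energies are told in electronic energy and a barrier is measured from the minimum at the reactant end of the path, save where something else is named. Charges are IAO charges and bond orders are Wiberg bond orders in the IAO basis. The path runs in one stage.

For C5 and C8, the point at 3% of the stretch of the path in which the bonds change has an electronic energy at B3LYP-D3(BJ)/def2-SVP in the gas phase of 11.1 kcal/mol above the minimum at the reactant end of the path, with 2.75 Å for C5-C8 (bond order 0.12).

Where does the transition state lie? The transition state is reached at 27% of the stretch of the path in which the bonds change. How high is the climb to it? The calculation finds a 13.9 kcal/mol barrier in electronic energy above the minimum at the reactant end of the path at B3LYP-D3(BJ)/def2-SVP in the gas phase. Beside it stands an 11.2 kcal/mol barrier in electronic energy above the minimum at the reactant end of the path at ωB97M-V/def2-TZVP//B3LYP-D3(BJ)/def2-SVP in the gas phase.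

How far has the forming bond C5-C8 come at the transition state? At the transition state the forming bond stands at 24% of its change in bond order; under 40% counts as early and over 60% as late, so it is early; the per cent of the stretch measures something else, the place on the way. Where on the stretch does the change in C5-C8 reach its midpoint? C5-C8 has made half of its change by 47% of the stretch of the path in which the bonds change.

Then, for C5 and C8, the point at 100% of the stretch of the path in which the bonds change has an electronic energy at B3LYP-D3(BJ)/def2-SVP in the gas phase of 29.2 kcal/mol below the minimum at the reactant end of the path, with 1.66 Å for C5-C8 (bond order 0.96). From the point at 100% of that stretch the energy has 17.0 kcal/mol yet to fall to the minimum at the product end of the path. For the whole step, the calculation gives a -46.2 kcal/mol reaction energy in electronic energy between the minima at the two ends of the path at B3LYP-D3(BJ)/def2-SVP in the gas phase. On the same geometries the more reliable ωB97M-V/def2-TZVP gives this step a reaction energy of -57.8 kcal/mol.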